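`C/[CH:5]=[N+:2](/N)[CH2-:9].C[CH3:6]`

C9-C6 and C5-H6 are the bonds to be made and C6-H6 the bond to be broken in `C/[CH:5]=[N+:2](/N)[CH2-:9].C[CH3:6]>>C[CH2:5][N:2](N)[CH2:9][CH2:6]C`. A class here gathers steps in which the same bonds change; in this step a carbon-carbon bond forms, a carbon-hydrogen bond forms, a carbon-hydrogen bond breaks and a carbon-nitrogen double bond becomes a single bond; its fellow members are steps that start from two molecules, from a public data set, recomputed here. Membership goes by the changing bonds and by which of them share an atom, not by what else the molecules bear; the largest member has 10 non-hydrogen atoms.

What are the two molecules? One is ethane, `C[CH3:6]`, whose carbon C6 carries a methyl group and three hydrogens, H6 among them. The other, `[CH2-:9]/[N+:2](N)=[CH:5]\C`, is neutral overall and carries two formal charges: the positive one on N2 and the negative one on the methylene end C9. N2 is bonded to C9, to an amino group and, by a double bond, to C5. C5 carries one hydrogen and a methyl group.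

Which atom goes where? H6 passes from C6 to C5, while C6 itself joins C9. In the same step C5-N2 drops to a single bond. At the saddle point the reacting atoms C9, N2, C5, H6 and C6 form a ring of five atoms.

What is new in the product? In `C[CH2:6][CH2:9][N:2](N)[CH2:5]C` the new C9-C6 bond lies in a propyl group on N2, with C6 as its middle carbon, and the new C5-H6 bond lies in an ethyl group on N2. Both formal charges are gone.

The geometries come from B3LYP-D3(BJ)/def2-SVP; the barriers, electronic energies in the gas phase, count from the separated molecules.

-5.8 kcal/mol: by so much this step's barrier moves from B3LYP/def2-SVP, 41.5 kcal/mol, to B3LYP-D3(BJ)/def2-SVP, 35.7 kcal/mol. For that change the class's median is -5.6 kcal/mol over 78 steps computed alike; eight of ten lie between -7.5 kcal/mol and -4.2 kcal/mol; this step lies inside that span. What carries over to a next step computed alike is the barrier at B3LYP/def2-SVP plus the class's median, with an allowance of 1.9 kcal/mol, as an estimate of the barrier at B3LYP-D3(BJ)/def2-SVP: in the class itself that held for eight of ten or more of the steps. If nothing is added, this step's barrier at B3LYP/def2-SVP is 5.8 kcal/mol off the one at B3LYP-D3(BJ)/def2-SVP; with the median added the sum reads 35.9 kcal/mol and misses by 0.2 kcal/mol: within the allowance. This step is itself among the 78 steps counted.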